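In `CCC(=O)c1ccc[n:2][c:5]1[N:6]=[N+:3]=[N-:8]>>CCC(=O)c1ccc[n:2]2[c:5]1[n:6][n:3][n:8]2` the ring carbon C5 carries the azide chain, which runs from N6 through N3 to N8. On one side of C5 lies the ring nitrogen N2. On the other side lies the ring carbon that bears the propanoyl group, whose carbonyl stands one atom away from C5.

What must happen can be read from the two sides of the arrow. The new bond N2-N8 forms, and the end of the azide chain is then tied to the ring nitrogen. The drawn product has a ring of five atoms fused to the ring of six.

As drawn, from left to right, this step is an azide-tetrazole ring closure.

The saddle point and the minima on both sides were optimised at B3LYP-D3(BJ)/def2-SVP in the gas phase. Every other level here is a single point on those structures. Two questions are open: how high is the barrier at each level, and how far does each single point stand from the geometry's own level?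

Take the height at the geometry's own level. Here barriers are counted from the reactant at its lowest located minimum; unless something else is named they are given in electronic energy, in the gas phase, at B3LYP-D3(BJ)/def2-SVP. Reaching the saddle point costs a barrier in electronic energy above the reactant at its lowest located minimum at B3LYP-D3(BJ)/def2-SVP in the gas phase that comes to 19.0 kcal/mol.

What do the single points give? The first of them yields a barrier in electronic energy above the reactant at its lowest located minimum at B3LYP/def2-SVP//B3LYP-D3(BJ)/def2-SVP in the gas phase that comes to 19.5 kcal/mol. Beside it stands a barrier in electronic energy above the reactant at its lowest located minimum at B3LYP/6-31G(d)//B3LYP-D3(BJ)/def2-SVP in the gas phase that comes to 17.1 kcal/mol. The remaining pair begins with a barrier in electronic energy above the reactant at its lowest located minimum at M06-2X/6-31G(d)//B3LYP-D3(BJ)/def2-SVP in the gas phase that comes to 20.0 kcal/mol. It closes with a barrier in electronic energy above the reactant at its lowest located minimum at M06-2X/6-311+G(d,p)//B3LYP-D3(BJ)/def2-SVP in the gas phase that comes to 21.2 kcal/mol.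

Where do the two sides of the step lie against each other? The geometry's own level has a reaction energy in electronic energy between the separate, relaxed molecules of the two sides at B3LYP-D3(BJ)/def2-SVP in the gas phase that comes to -0.9 kcal/mol. The single points in the same order begin with a reaction energy in electronic energy between the separate, relaxed molecules of the two sides at B3LYP/def2-SVP//B3LYP-D3(BJ)/def2-SVP in the gas phase that comes to -0.4 kcal/mol and a reaction energy in electronic energy between the separate, relaxed molecules of the two sides at B3LYP/6-31G(d)//B3LYP-D3(BJ)/def2-SVP in the gas phase that comes to -3.8 kcal/mol. They go on with a reaction energy in electronic energy between the separate, relaxed molecules of the two sides at M06-2X/6-31G(d)//B3LYP-D3(BJ)/def2-SVP in the gas phase that comes to -7.2 kcal/mol and a reaction energy in electronic energy between the separate, relaxed molecules of the two sides at M06-2X/6-311+G(d,p)//B3LYP-D3(BJ)/def2-SVP in the gas phase that comes to -4.7 kcal/mol.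

How far, then, does a single point stand from the geometry's own barrier? Start with the level that shares its basis set with the geometry: in electronic energy in the gas phase, the change from B3LYP-D3(BJ)/def2-SVP to B3LYP/def2-SVP//B3LYP-D3(BJ)/def2-SVP moves the barrier, counted from the reactant at its lowest located minimum, by 0.6 kcal/mol, which counts as about the same. Next in line, in electronic energy in the gas phase, the change from B3LYP-D3(BJ)/def2-SVP to B3LYP/6-31G(d)//B3LYP-D3(BJ)/def2-SVP lowers the barrier, counted from the reactant at its lowest located minimum, by 1.9 kcal/mol. Last, in electronic energy in the gas phase, the change from B3LYP-D3(BJ)/def2-SVP to M06-2X/6-311+G(d,p)//B3LYP-D3(BJ)/def2-SVP raises the barrier, counted from the reactant at its lowest located minimum, by 2.2 kcal/mol.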